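Bonds to make and break in `CCC(=O)[C@H:5](C)[c:3]1[n:9][o:6][c:8](=O)[o:4]1>>CCC(=O)[C@H:5](C)[N:9]=[C:3]=[O:4].O=[C:8]=[O:6]`: C5-N9 forms, while C5-C3, N9-O6 and C8-O4 break. As drawn, from left to right, this step is a loss of carbon dioxide from a dioxazolone to an isocyanate (the Lossen type). The reactant `CCC(=O)[C@H:5](C)[c:3]1[n:9][o:6][c:8](=O)[o:4]1` holds a five-membered ring of C3, N9, O6, C8 and O4. In that ring, C3 is bonded to O4 and N9, and N9 is bonded to O6. C8 sits between the two ring oxygens, O4 and O6, and also carries a carbonyl oxygen outside the ring. Outside the ring, C3 bears C5, a stereocentre with one hydrogen, a methyl group and a propanoyl group, whose ketone carbon is bonded directly to C5. On the product side stand two separate molecules. The isocyanate `CCC(=O)[C@H:5](C)[N:9]=[C:3]=[O:4]` has C5 bonded to N9, and C3 is the central carbon of the cumulated chain N9, C3, O4, with O4 as its terminal oxygen. C3-O4 rises to a double bond. The other molecule, carbon dioxide `O=[C:8]=[O:6]`, is made of C8, O6 and the oxygen that was the carbonyl oxygen on C8. O6-C8 rises to a double bond. The energies are electronic, in the gas phase; by reaction energy is meant the difference between the separate, relaxed molecules of the two sides; both levels are run on one set of geometries, from B3LYP-D3(BJ)/def2-SVP. The reaction energy of this step is -42.3 kcal/mol at B3LYP-D3(BJ)/def2-SVP, -46.4 kcal/mol at B3LYP-D3(BJ)/def2-TZVP: a shift of -4.1 kcal/mol. In this class, with 256 steps counted, shifts run from -4.5 kcal/mol to -3.5 kcal/mol in eight cases of ten, with a median of -3.9 kcal/mol; among those counted, this step lies inside that span. Given a further step of the class, the estimate of the reaction energy at B3LYP-D3(BJ)/def2-TZVP is the value at B3LYP-D3(BJ)/def2-SVP less 3.9 kcal/mol, give or take 0.6 kcal/mol (how far that span reaches from its median); the margin tells how well the one level can stand in for the other in this class, not how accurate either is. Applied to this step, the rule turns -42.3 kcal/mol into -46.2 kcal/mol (less 3.9 kcal/mol), where B3LYP-D3(BJ)/def2-TZVP gives -46.4 kcal/mol, 0.2 kcal/mol away, inside the margin.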